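Take the ring of five reacting atoms at the transition state, and read its members off the reaction as drawn: `C1CC1[N+:1](=[CH2:6])[O-:9].C[C:8]#[C:2]c1c(F)c(F)c(F)c(F)c1F>>C[C:8]1=[C:2](c2c(F)c(F)c(F)c(F)c2F)[CH2:6][N:1](C2CC2)[O:9]1`. The step drawn here, read from left to right, is a 1,3-dipolar cycloaddition of a nitrone to an alkyne.

Which atoms are in play? The nitrone `[CH2:6]=[N+:1]([O-:9])C1CC1` brings three of them: C6, the methylene end, then N1, which carries the cyclopropyl group and a positive formal charge, and O9, which carries a negative formal charge. The alkyne `C[C:8]#[C:2]c1c(F)c(F)c(F)c(F)c1F` brings the other two. C2 bears the pentafluorophenyl ring, and C8 bears the methyl group.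

What has to change? You can work that out from the drawing. C6-C2 and O9-C8 are the two new bonds. C6-N1 drops to a single bond. C2-C8 is drawn triple on the left and double on the right. The product `CC1=C(c2c(F)c(F)c(F)c(F)c2F)CN(C2CC2)O1` holds a five-membered ring, closed by those two new bonds.

Where do the structures come from? The saddle point and the minima on both sides were optimised at B3LYP-D3(BJ)/def2-SVP in the gas phase, and every other level you meet today is a single point on those structures. Two questions are open for you now. How high is the barrier, and how far does its number differ from one level to the next?

Here the level is B3LYP-D3(BJ)/def2-SVP in the gas phase, energies are told in electronic energy and a barrier is measured from the complex of the two partners, save where something else is named. For the saddle point, the calculation finds a barrier of 16.1 kcal/mol in electronic energy above the complex of the two partners at B3LYP-D3(BJ)/def2-SVP in the gas phase. The step as a whole comes with a reaction energy of -39.1 kcal/mol in electronic energy between the minima at the two ends of the path at B3LYP-D3(BJ)/def2-SVP in the gas phase.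

Now take the two single points, one basis set after the other, and ask the same things of each: what barrier, what reaction energy, what shift? The first one gives you a barrier of 18.6 kcal/mol in electronic energy above the complex of the two partners at M06-2X/6-311+G(d,p)//B3LYP-D3(BJ)/def2-SVP in the gas phase. For the whole step you then have a reaction energy of -40.9 kcal/mol in electronic energy between the minima at the two ends of the path at M06-2X/6-311+G(d,p)//B3LYP-D3(BJ)/def2-SVP in the gas phase. Going from B3LYP-D3(BJ)/def2-SVP to M06-2X/6-311+G(d,p)//B3LYP-D3(BJ)/def2-SVP, in electronic energy in the gas phase, raises the barrier, counted from the complex of the two partners, by 2.5 kcal/mol.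

And the second one? There you find a barrier of 19.5 kcal/mol in electronic energy above the complex of the two partners at M06-2X/def2-TZVP//B3LYP-D3(BJ)/def2-SVP in the gas phase. Its figure for the whole step is a reaction energy of -39.9 kcal/mol in electronic energy between the minima at the two ends of the path at M06-2X/def2-TZVP//B3LYP-D3(BJ)/def2-SVP in the gas phase. Going from B3LYP-D3(BJ)/def2-SVP to M06-2X/def2-TZVP//B3LYP-D3(BJ)/def2-SVP, in electronic energy in the gas phase, raises the barrier, counted from the complex of the two partners, by 3.4 kcal/mol.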